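`O=[c:4]1[o:3][c:1](-c2ccccc2Cl)[n:8][s:6]1>>O=[C:4]=[O:3].Clc1ccccc1[C:1]#[N+:8][S-:6]`

`CC[c:1]1[n:8][s:6][c:4](=O)[o:3]1>>CC[C:1]#[N+:8][S-:6].O=[C:4]=[O:3]`

Each of the two reactions drawn here, read from left to right, is a loss of carbon dioxide from a 1,3,4-oxathiazol-2-one to a nitrile sulfide.

The single change between the two structures is the group on C1: the 2-chlorophenyl member has a benzene ring there, with chlorine on the ring carbon next to the one joined to C1, and the ethyl member has an ethyl group. The rest of the starting molecule is the same in both. It is a five-membered ring, running C1, O3, C4, S6, N8 and back to C1, with a carbonyl oxygen on C4 outside the ring. Two ring bonds break in both members: C1-O3 and S6-C4. No bond forms between atoms that were not already joined. C4 leaves with O3 and the carbonyl oxygen as carbon dioxide, in which C4-O3 rises to a double bond. The other product keeps C1, N8 and S6 in an open chain: C1-N8 is drawn as a triple bond, N8 carries a formal positive charge and S6, at the end of the chain, a formal negative charge. The changed group is attached directly to C1, one end of the breaking C1-O3 bond, and stays on C1 in the nitrile sulfide.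

The kind of energy and the level stay the same throughout: electronic energy, at B3LYP-D3(BJ)/def2-SVP; at 1.0 kcal/mol or less a gap counts as too close to call; the energies in both media rest on the geometries optimised in the gas phase; a barrier means, for both members, the height above the reactant at its lowest located minimum.

In the gas phase, the 2-chlorophenyl member has a barrier of 31.0 kcal/mol and the ethyl member one of 32.6 kcal/mol, a gap of 1.6 kcal/mol with the 2-chlorophenyl member as the lower.

In a conductor-like polarizable continuum model of toluene the calculation gives 30.8 kcal/mol for the 2-chlorophenyl member and 31.3 kcal/mol for the ethyl member: the two lie 0.5 kcal/mol apart, too close to call.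

Going from the gas phase to the conductor-like model of toluene, the barrier of the 2-chlorophenyl member moves by -0.2 kcal/mol, that of the ethyl member by -1.3 kcal/mol: the gap (the ethyl member's barrier less the 2-chlorophenyl member's) goes from +1.6 kcal/mol to +0.5 kcal/mol and so moves by 1.1 kcal/mol.

For the 189 pairs counted in this class, which 157 reactions make up, 0.5 kcal/mol is the median size of a barrier's move and 0.3 kcal/mol that of a gap's; eight of ten gaps move by 0.6 kcal/mol or less; of the 73 pairs whose gap is called in the gas phase, the order in the conductor-like model of toluene is the same in 63, the reverse in none and too close to call in 10; this pair is among those counted.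

Where a further pair of the class comes in, the estimate of the gap in the conductor-like model of toluene is the gap in the gas phase, to within 0.6 kcal/mol in eight cases of ten; a barrier by itself moves by 0.5 kcal/mol in the median, more than a gap (0.3 kcal/mol) but less than twice as far; the 0.6 kcal/mol comes from the spread of the gaps' moves and says nothing of the error of the continuum model.

For this pair the gap's move is 1.1 kcal/mol: beyond the 0.6 kcal/mol that covers eight cases of ten; the 2-chlorophenyl member has the lower barrier in the gas phase; in the conductor-like model of toluene the two are too close to call.

How often such an estimate holds was counted on some computed cases of the class; for further cases it may hold less often.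

Outside that comparison, on the same geometries, the more reliable ωB97M-V/def2-TZVP gives gas-phase barriers of 38.3 kcal/mol for the 2-chlorophenyl member and 39.0 kcal/mol for the ethyl member.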